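What does it take to get from the left side to the right side of `C[C:1]#[N+:7][CH-:5]/[CH:8]=[C:4](/c1ccc(F)cc1)[CH3:10]>>C/[CH:1]=[N:7]/[CH:5]=[CH:8]\[C:4](c1ccc(F)cc1)=[CH2:10]`?

The step drawn here, read from left to right, is a [1,6] shift of hydrogen from a methyl group, cis to the dipole on the far carbon of the vinyl group, to the nitrile carbon of a C-vinyl nitrile ylide, giving a 2-azatriene.

Which bonds have to change? On the left, C1 carries a methyl group and is triply bonded to N7. N7 is joined to C5, C5 to C8, and C8 to C4. C4 holds a fluorinated phenyl ring and the methyl group C10. On the right, the former H10 is bonded to C1 and C10 is a methylene end. One bond forms, H10-C1, and one breaks, H10-C10. Along the chain, C10-C4 rises to a double bond, C8-C5 rises to a double bond, C4-C8 drops to a single bond, and C1-N7 drops to a double bond.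

How long are the two bonds to H10 at the saddle point? The reactant has H10-C10 measuring 1.10 Å at the reactant end of the path. The optimised saddle point has 1.44 Å for H10-C1 and 1.29 Å for H10-C10 at the transition state.

What does the motion across the saddle look like? This structure has a single imaginary frequency of 1001i cm-1, and of the stretching of the two forming and breaking bonds in the imaginary mode, H10-C1 makes up 54%.

How far has each bond come? By bond order is meant the Wiberg bond order in the IAO basis, by charge the IAO charge, at B3LYP-D3(BJ)/def2-SVP. The saddle point has H10-C1 with a bond order of 0.38 at the transition state and H10-C10 with a bond order of 0.55. In terms of progress, H10-C1 has made 41% of its change in bond order, and H10-C10 has made 43% of its change in bond order. At the transition state, H10-C10 and H10-C1 are about equally far along.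

And the carbon chain? It stands with C10-C4 with a bond order of 1.23 at the transition state, C8-C5 with a bond order of 1.35 and C4-C8 with a bond order of 1.46.

What charge does H10 carry on its way across? The calculation has a charge of 0.13 e on H10 at the reactant end of the path and a charge of 0.13 e on H10 at the transition state.

Where between reactant and product does this structure lie? The saddle point is central, and the path has a single stage.

How high is the climb? The setting, unless another is named: electronic energy, ωB97M-V/def2-TZVP//B3LYP-D3(BJ)/def2-SVP, the gas phase, with a barrier measured from the reactant at its lowest located minimum. The step needs a barrier that comes to 13.7 kcal/mol in electronic energy above the reactant at its lowest located minimum at ωB97M-V/def2-TZVP//B3LYP-D3(BJ)/def2-SVP in the gas phase.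

Where does the step end? It closes with a -25.9 kcal/mol reaction energy in electronic energy between the reactant and the product, each at its lowest located minimum at ωB97M-V/def2-TZVP//B3LYP-D3(BJ)/def2-SVP in the gas phase.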